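The propyl member `CCC/[N:8]=[C:2](\C)[CH:1]=[C:3](C)[CH3:4]` carries a propyl chain on N8 and a methyl group on C2, and C3 bears another methyl group beside C4, the methyl carbon that holds H4. The 2-furyl member `C[C:3]([CH3:4])=[CH:1]/[C:2](C)=[N:8]/c1ccco1` has the same atoms in its chain, with a 2-furyl ring on N8 in place of the propyl chain, bound through the ring carbon next to oxygen. That group sits directly on an atom that gains a bond. As drawn for the propyl member, the step is `CCC/[N:8]=[C:2](\C)[CH:1]=[C:3](C)[CH3:4]>>CCC[NH:8]/[C:2](C)=[CH:1]\[C:3](C)=[CH2:4]`. In both members H4-N8 forms and H4-C4 breaks, while C4-C3 and C1-C2 rise to double bonds and C2-N8 and C3-C1 drop to single bonds. A conjugated imine becomes a dienamine.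

A propyl chain would leave the lone pair on N8 available to take up the hydrogen. The forecaster reasoned that a 2-furyl ring would pull electron density out of that lone pair and would make the nitrogen less eager to receive H4. The same ring should stabilize the product dienamine through extended conjugation, and that effect would pull the barrier down somewhat. The forecaster judged the lost basicity at nitrogen to matter more. The forecaster concluded that the propyl member would have the lower barrier, and it guessed the size of the gap.

Unless something else is named, an energy here is an electronic energy at ωB97M-V/def2-TZVP on geometries from B3LYP-D3(BJ)/def2-SVP in the gas phase and a barrier is counted from the reactant at its lowest located minimum. On the ranking of the two members, the blind forecast that the propyl member would have the lower barrier holds: the barrier in electronic energy above the reactant at its lowest located minimum at ωB97M-V/def2-TZVP//B3LYP-D3(BJ)/def2-SVP in the gas phase for the 2-furyl member, 28.7 kcal/mol, is higher than that for the propyl member, 27.6 kcal/mol. The blind forecast of 2.0 kcal/mol for the gap by which the propyl member would lie below the other, both barriers taken in electronic energy above the reactant at its lowest located minimum at ωB97M-V/def2-TZVP//B3LYP-D3(BJ)/def2-SVP in the gas phase, came out 0.9 kcal/mol too large, which counts as a hit. In the calculation, the barrier in electronic energy above the reactant at its lowest located minimum at ωB97M-V/def2-TZVP//B3LYP-D3(BJ)/def2-SVP in the gas phase of the 2-furyl member lies 1.1 kcal/mol above that of the propyl member.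

The varied group stands on N8. The bonds to ask about next are H4-N8, on that atom, and H4-C4, at the other end of the hydrogen's path. Bond orders are Wiberg bond orders in the IAO basis, at B3LYP-D3(BJ)/def2-SVP. At the transition state of the propyl member, H4-C4 and H4-N8 are about equally far along, and H4-C4 and H4-N8 are about equally far along at the transition state of the 2-furyl member. Set side by side, the two members are about the same in the H4-N8 distance, the H4-C4 distance, the mean share of their change in bond order that the two forming and breaking bonds have made and the synchronicity, all at the transition state. Along the path, the transition state is central in both members. For comparison, the barrier in electronic energy above the reactant at its lowest located minimum at B3LYP-D3(BJ)/def2-SVP in the gas phase for the propyl member, 23.6 kcal/mol, is lower than that for the 2-furyl member, 27.2 kcal/mol. At the product end of the step, the reaction energy in electronic energy between the reactant and the product, each at its lowest located minimum at ωB97M-V/def2-TZVP//B3LYP-D3(BJ)/def2-SVP in the gas phase for the 2-furyl member, 3.9 kcal/mol, is higher than that for the propyl member, 2.7 kcal/mol. At this level, and counted from the reactant, the forecaster's guess that the furyl ring would stabilize the product dienamine does not hold.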